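The drawing comes first: `C/[N:4]=[C:6](C)/[CH:5]=[C:9](/Br)[CH3:2]>>C[NH:4]/[C:6](C)=[CH:5]\[C:9](Br)=[CH2:2]`. On the left, C9 carries the bromine and the methyl carbon C2, and it is double-bonded to C5. C5 is joined to C6, which carries a methyl group of its own and a double bond to N4. N4 carries a further methyl group and no hydrogen. H2 sits on C2, at the far end of the chain from N4. Going to the right, H2-C2 breaks and H2-N4 forms. C2-C9 and C5-C6 each rise to a double bond, while C9-C5 and C6-N4 each drop to a single bond.

As drawn, from left to right, this step is a [1,5] sigmatropic shift of hydrogen from a methyl group, cis to the imine carbon and facing the lone pair of nitrogen, to the nitrogen of a 1-azadiene, giving a dienamine.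

The forecaster reasoned that the hydrogen must bridge two ends that are poorly placed for it, with the carbon-hydrogen bond at the methyl group stretched. It also thought that the chain must fold into an s-cis arrangement about the single bond between the double bonds. The forecaster argued that nitrogen at the receiving end should ease the climb somewhat because the hydrogen can carry partial protic character. From these points the forecaster inferred a figure for the barrier. For the overall change, it reasoned that trading the imine for a secondary enamine should cost energy. Trading the trisubstituted internal alkene for a terminal methylene should cost energy too. The forecaster judged that these two costs would outweigh the gain from a conjugated diene with the nitrogen lone pair pushing into it, leaving the step uphill.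

From here on, energies are given in electronic energy at ωB97M-V/def2-TZVP//B3LYP-D3(BJ)/def2-SVP in the gas phase and a barrier is counted from the reactant at its lowest located minimum, unless something else is named. The climb itself comes to a barrier of 25.7 kcal/mol at ωB97M-V/def2-TZVP//B3LYP-D3(BJ)/def2-SVP in the gas phase, in electronic energy, above the reactant at its lowest located minimum. The blind forecast of 33.0 kcal/mol for the barrier in electronic energy above the reactant at its lowest located minimum at ωB97M-V/def2-TZVP//B3LYP-D3(BJ)/def2-SVP in the gas phase came out 7.3 kcal/mol too high.

Zero-point energy comes in next, and the same saddle point shows a barrier of 23.1 kcal/mol at ωB97M-V/def2-TZVP//B3LYP-D3(BJ)/def2-SVP in the gas phase, in electronic energy with zero-point energy, above the reactant at its lowest located minimum. Moving on to enthalpy, the calculation has a barrier of 22.4 kcal/mol at ωB97M-V/def2-TZVP//B3LYP-D3(BJ)/def2-SVP in the gas phase, in enthalpy, above the reactant at its lowest located minimum. Free energy is the next rung, with a barrier of 24.3 kcal/mol at ωB97M-V/def2-TZVP//B3LYP-D3(BJ)/def2-SVP in the gas phase, in free energy (harmonic, 1 atm), above the reactant at its lowest located minimum. A different handling of the low modes yields a barrier of 23.9 kcal/mol at ωB97M-V/def2-TZVP//B3LYP-D3(BJ)/def2-SVP in the gas phase, in free energy (low modes after Grimme, 1 atm), above the reactant at its lowest located minimum.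

The standard state says at what fixed concentration of dissolved species, or at what fixed pressure of gas, a free energy is counted. On the molar standard state, the step shows a barrier of 24.3 kcal/mol at ωB97M-V/def2-TZVP//B3LYP-D3(BJ)/def2-SVP in the gas phase, in free energy (harmonic, 1 M), above the reactant at its lowest located minimum. The Grimme treatment on that same footing brings a barrier of 23.9 kcal/mol at ωB97M-V/def2-TZVP//B3LYP-D3(BJ)/def2-SVP in the gas phase, in free energy (low modes after Grimme, 1 M), above the reactant at its lowest located minimum.

Where does the count start? Counting along the path itself, the calculation finds a barrier of 25.7 kcal/mol at ωB97M-V/def2-TZVP//B3LYP-D3(BJ)/def2-SVP in the gas phase, in electronic energy, above the minimum at the reactant end of the path.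

The step closes with a 1.3 kcal/mol reaction energy at ωB97M-V/def2-TZVP//B3LYP-D3(BJ)/def2-SVP in the gas phase, in electronic energy, between the minima at the two ends of the path. The calculation also has a 1.3 kcal/mol reaction energy at ωB97M-V/def2-TZVP//B3LYP-D3(BJ)/def2-SVP in the gas phase, in electronic energy, between the reactant and the product, each at its lowest located minimum. The geometry level shows a 0.8 kcal/mol reaction energy at B3LYP-D3(BJ)/def2-SVP in the gas phase, in electronic energy, between the minima at the two ends of the path. The blind forecast of 6.0 kcal/mol for the reaction energy in electronic energy between the reactant and the product, each at its lowest located minimum at ωB97M-V/def2-TZVP//B3LYP-D3(BJ)/def2-SVP in the gas phase came out 4.7 kcal/mol too high.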